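`O=[C:4]=[CH:2]Cl.C1COC([CH:1]=[O:5])O1`

Let us start with the bonds. Two have to be made, C2-C1 and C4-O5. Two others stay in place and change their order: C2-C4 drops to a single bond, and C1-O5 drops to a single bond. Nothing has to be broken outright.

Now look at the two molecules. In `O=[C:4]=[CH:2]Cl`, chlorine sits on C2, and C4 carries its own oxygen. In `[O:5]=[CH:1]C1OCCO1`, C1 is double-bonded to O5 and attached to a five-membered ring with two oxygens. Put C4, C2, C1 and O5 in sequence: what do you get? A four-membered ring, the one drawn in `O=[C:4]1[O:5][C@@H:1](C2OCCO2)[C@H:2]1Cl`. The chlorine stays on C2 and the five-membered ring stays on C1, and neither takes part in the bond changes.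

Where do the geometries come from? The saddle point and the minima on both sides were optimised at B3LYP-D3(BJ)/def2-SVP, and every other level you meet today is a single point on those same geometries.

The drawings give you no energy, and two questions stay open. How high is the barrier to this step at each level? How far does the number differ from one level to another? What follows is electronic energy at B3LYP-D3(BJ)/def2-SVP in the gas phase wherever nothing else is named, with each barrier counted from the separated molecules.

Take the shifts ahead of the barriers themselves, leaving the geometry's own level for each of the other three in turn. What does the move to the first of them do? In electronic energy in the gas phase, the change from B3LYP-D3(BJ)/def2-SVP to M06-2X/def2-TZVP//B3LYP-D3(BJ)/def2-SVP raises the barrier, counted from the separated molecules, by 6.1 kcal/mol. And the move to the second? In electronic energy in the gas phase, the change from B3LYP-D3(BJ)/def2-SVP to PBE0-D3(BJ)/def2-TZVP//B3LYP-D3(BJ)/def2-SVP raises the barrier, counted from the separated molecules, by 1.3 kcal/mol. What about the third? In electronic energy in the gas phase, the change from B3LYP-D3(BJ)/def2-SVP to ωB97X-D/def2-TZVP//B3LYP-D3(BJ)/def2-SVP raises the barrier, counted from the separated molecules, by 7.5 kcal/mol.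

You have the shifts, so where do the barriers themselves stand? With the saddle point and the minima on both sides kept as optimised at B3LYP-D3(BJ)/def2-SVP, the barrier in electronic energy above the separated molecules in the gas phase comes to 10.0 kcal/mol at B3LYP-D3(BJ)/def2-SVP, 16.1 kcal/mol at M06-2X/def2-TZVP, 11.3 kcal/mol at PBE0-D3(BJ)/def2-TZVP and 17.6 kcal/mol at ωB97X-D/def2-TZVP.

Now turn to the other end of the step. What does the whole change from the separate starting molecules to `O=C1O[C@@H](C2OCCO2)[C@H]1Cl` come to, level by level, in the same order? The calculation gives a reaction energy of -42.1 kcal/mol in electronic energy between the separate, relaxed molecules of the two sides at B3LYP-D3(BJ)/def2-SVP in the gas phase. Next stands a reaction energy of -40.4 kcal/mol in electronic energy between the separate, relaxed molecules of the two sides at M06-2X/def2-TZVP//B3LYP-D3(BJ)/def2-SVP in the gas phase. Then comes a reaction energy of -44.3 kcal/mol in electronic energy between the separate, relaxed molecules of the two sides at PBE0-D3(BJ)/def2-TZVP//B3LYP-D3(BJ)/def2-SVP in the gas phase. The series closes with a reaction energy of -39.8 kcal/mol in electronic energy between the separate, relaxed molecules of the two sides at ωB97X-D/def2-TZVP//B3LYP-D3(BJ)/def2-SVP in the gas phase.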